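The bonds to account for in `c1ccc([C:8]#[N+:2][S-:4])cc1.COC[C:9](C)=[CH2:3]>>COC[C@:9]1(C)[C:8](c2ccccc2)=[N:2][S:4][CH2:3]1` are C8-C9 and S4-C3, and both are new. C8 bears the phenyl ring and is drawn with a triple bond to N2, which carries the positive formal charge, while S4 carries the negative one. C9 bears a methyl group and a methoxymethyl group, and its double bond runs to the methylene end C3. On the right, C9-C3 drops to a single bond, and C8-N2 is drawn as a double bond. The product holds a five-membered ring of three carbons, one nitrogen and one sulfur.

As drawn, from left to right, this step is a 1,3-dipolar cycloaddition of a nitrile sulfide to an alkene.

What has to be known now? How high is the saddle point between these two ends? From which starting point is that height counted? And how much of the number belongs to the level of theory? None of this can be asked of an energy until its terms are fixed. What follows is electronic energy at ωB97M-V/def2-TZVP on geometries from B3LYP-D3(BJ)/def2-SVP in the gas phase, with each barrier counted from the separated molecules, wherever nothing else is named. For the saddle point joining these structures, the calculation gives a barrier of 12.3 kcal/mol in electronic energy above the separated molecules at ωB97M-V/def2-TZVP//B3LYP-D3(BJ)/def2-SVP in the gas phase.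

A sceptic asks next about the zero. The two partners can first sit together as a complex, and that minimum is a starting point of its own. The same saddle point carries a barrier of 18.6 kcal/mol in electronic energy above the complex of the two partners at ωB97M-V/def2-TZVP//B3LYP-D3(BJ)/def2-SVP in the gas phase. What gap do the two zeros leave on the level that produced the geometries? Counted from the complex of the two partners the barrier in electronic energy at B3LYP-D3(BJ)/def2-SVP in the gas phase is 8.1 kcal/mol higher than counted from the separated molecules. Keep basis-set superposition in mind: with a double-zeta basis, partners that sit close use each other's basis functions, so the complex and the saddle point both come out a few kcal/mol too low relative to the separated molecules.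

Now keep the structures fixed and change only the method of counting the energy. What does each level report for this one saddle point? Side by side, on the geometries optimised at B3LYP-D3(BJ)/def2-SVP, the saddle point's and those of the minima on both sides, the barrier in electronic energy above the separated molecules in the gas phase comes to 8.5 kcal/mol at B3LYP-D3(BJ)/def2-SVP, 9.7 kcal/mol at PBE0-D3(BJ)/def2-TZVP, 13.0 kcal/mol at ωB97X-D/6-311+G(d,p), 14.2 kcal/mol at ωB97X-D/def2-TZVP and 12.3 kcal/mol at ωB97M-V/def2-TZVP. And what is each shift against the level of the geometries? Taking them one at a time, with B3LYP-D3(BJ)/def2-SVP as the reference, PBE0-D3(BJ)/def2-TZVP//B3LYP-D3(BJ)/def2-SVP gives a barrier, counted from the separated molecules, that is 1.2 kcal/mol higher, in electronic energy in the gas phase. Next, with B3LYP-D3(BJ)/def2-SVP as the reference, ωB97X-D/6-311+G(d,p)//B3LYP-D3(BJ)/def2-SVP gives a barrier, counted from the separated molecules, that is 4.5 kcal/mol higher, in electronic energy in the gas phase. Then, with B3LYP-D3(BJ)/def2-SVP as the reference, ωB97X-D/def2-TZVP//B3LYP-D3(BJ)/def2-SVP gives a barrier, counted from the separated molecules, that is 5.7 kcal/mol higher, in electronic energy in the gas phase.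

One question remains: where does the step lead? The step shows a reaction energy of -27.9 kcal/mol in electronic energy between the minima at the two ends of the path at B3LYP-D3(BJ)/def2-SVP in the gas phase. The step gives a reaction energy of -38.6 kcal/mol in electronic energy between the minima at the two ends of the path at ωB97M-V/def2-TZVP//B3LYP-D3(BJ)/def2-SVP in the gas phase.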